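The isobutyl member: `CC(C)C/[CH:2]=[CH:1]/[CH2:4][SiH:3](C)C>>CC(C)C[C@H:2]([CH:1]=[CH2:4])[SiH:3](C)C`

The trifluoromethoxy member: `C[SiH:3](C)[CH2:4]/[CH:1]=[CH:2]/OC(F)(F)F>>C[SiH:3](C)[C@H:2](OC(F)(F)F)[CH:1]=[CH2:4]`

Taken from left to right as drawn, the one reaction is a 1,3-silyl shift of an allylsilane and so is the other.

The isobutyl member and the trifluoromethoxy member share one reacting core: a three-carbon chain, C4, C1 and C2, and a silicon atom, Si3, that carries two methyl groups and a hydrogen. On the left-hand side of each reaction, the silicon sits on the methylene carbon C4, and the double bond lies between C1 and C2. On the right-hand side stands a branched isomer with a terminal alkene, and C2 is drawn as a stereocentre. In both reactions the right-hand side has a new bond, Si3-C2, and Si3-C4 is lost. C4-C1 rises to a double bond, and C1-C2 drops to a single bond.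

The one group that changes from member to member is the group on C2. In the isobutyl member it is isobutyl, joined through its methylene carbon; in the trifluoromethoxy member it is trifluoromethoxy, joined through its oxygen. On the left-hand side this group sits directly on an atom whose bonds change: C2, an alkene carbon two atoms along the chain from C4. On the right-hand side it sits on C2 again, and that carbon now also carries Si3 and C1.

Two reaction energies within 1.0 kcal/mol of each other are too close to call; otherwise the more negative one is named as the lower; a reaction energy is, for both members, the difference between the reactant and the product, each at its lowest located minimum, left-hand side subtracted from right-hand side; the reaction energies compared are electronic ones, for the gas phase; the same structures, those optimised at B3LYP-D3(BJ)/def2-SVP, are used at both levels.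

At M06-2X/def2-TZVP the isobutyl member shows a reaction energy of 2.6 kcal/mol, the trifluoromethoxy member one of 4.1 kcal/mol, so that the isobutyl member lies 1.5 kcal/mol lower.

The isobutyl member has a reaction energy of 2.6 kcal/mol at ωB97M-V/def2-TZVP, the trifluoromethoxy member one of 3.6 kcal/mol, 1.0 kcal/mol from each other: no lower member is named.

Run the trifluoromethoxy member's reaction forwards and the isobutyl member's backwards, on paper: the energy of that exchange is the trifluoromethoxy member's reaction energy less the isobutyl member's.

As the level changes, the isobutyl member's reaction energy shifts by 0.0 kcal/mol, the trifluoromethoxy member's by -0.5 kcal/mol; the difference between the two changes by 0.5 kcal/mol, from +1.5 kcal/mol to +1.0 kcal/mol.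

The count for this class covers 245 pairs built from 186 reactions: by size, reaction energies shift by 0.5 kcal/mol in the median and differences change by 0.2 kcal/mol; eight in ten differences change by no more than 0.6 kcal/mol; a lower member is named at M06-2X/def2-TZVP in 123 pairs; at ωB97M-V/def2-TZVP that member stays lower in 99, gives way in none, and the call is too close in 24; this pair is part of that count.

For a pair of the class that was not counted, carry the difference at M06-2X/def2-TZVP over unchanged; eight times out of ten the difference at ωB97M-V/def2-TZVP lies within 0.6 kcal/mol of that; of the 123 ranked pairs the ranking survives in 99; for a single reaction energy the median shift is 0.5 kcal/mol, two times the difference's 0.2 kcal/mol or more; whether either level is right in itself, these counts do not say.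

In this pair the difference changes by 0.5 kcal/mol, within the rule's 0.6 kcal/mol; the ranking that can be given at M06-2X/def2-TZVP, with the isobutyl member lower, is too close to call at ωB97M-V/def2-TZVP.

How often such an estimate holds was counted on some computed cases of the class; for further cases it may hold less often.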